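`C/[CH:5]=[C:3](\C#N)[O:2][B:9](C)C.C[CH:1]=[O:8]`

What must happen to the bonds C5-C1, B9-O8 and O2-B9 in the step `C/[CH:5]=[C:3](\C#N)[O:2][B:9](C)C.C[CH:1]=[O:8]>>C[C@H:5]([C:3](C#N)=[O:2])[C@@H:1](C)[O:8][B:9](C)C`?

As drawn, from left to right, this step is an aldol addition of a boron enolate to an aldehyde over a ring of six in which boron passes from the enolate's oxygen to the aldehyde's.

C5-C1 and B9-O8 are new on the product side, and O2-B9 is gone. Two molecules stand on the left. The enolate `C/[CH:5]=[C:3](\C#N)[O:2][B:9](C)C` has a carbon-carbon double bond between C5 and C3; C5 carries a methyl group and one hydrogen, C3 carries a cyano group and O2, and O2 is joined to B9, which carries two methyl groups. The aldehyde `C[CH:1]=[O:8]` is acetaldehyde: C1 carries a methyl group and one hydrogen and is double-bonded to O8. One molecule stands on the right, `C[B:9](C)[O:8][C@H:1](C)[C@H:5](C)[C:3](=[O:2])C#N`. C3-O2 rises to a double bond, C5-C3 drops to a single bond, and O8-C1 drops to a single bond. In this product C3 is a carbonyl carbon between C5 and the cyano group. O8 links C1 to B9. C5 and C1 are stereocentres, each drawn with a defined configuration.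

Each reaction energy is taken between the separate, relaxed molecules of the two sides; both levels are run on one set of geometries, from B3LYP-D3(BJ)/def2-SVP; electronic energies in the gas phase are used throughout. The reaction energy of this step is -20.5 kcal/mol at M06-2X/def2-TZVP, -21.6 kcal/mol at ωB97M-V/def2-TZVP; that is a shift of -1.1 kcal/mol. In this class, with 54 steps counted, the median shift is -0.7 kcal/mol, with eight of ten between -1.0 kcal/mol and -0.2 kcal/mol; this step is among those counted and lies under that span. For a further step of this class, its reaction energy at M06-2X/def2-TZVP less 0.7 kcal/mol stands for the one at ωB97M-V/def2-TZVP; the margin is 0.5 kcal/mol (how far the span above reaches from its median); it is the shift's spread that the margin measures: how near either level comes to the true value is another matter. For this step the rule yields -20.5 kcal/mol less 0.7 kcal/mol, that is -21.2 kcal/mol, against -21.6 kcal/mol at ωB97M-V/def2-TZVP, a gap of 0.4 kcal/mol, inside the margin; a step beyond the span's end nearer the median can still lie inside the margin, which is the span's longer side.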